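Take the groups around the reacting atoms, and read them straight from the drawing, here with the labels on: `N#CC[C@:1]1(c2ccccc2)[CH2:2][C:9](=O)[O:3]1>>N#CC[C:1](c1ccccc1)=[O:3].O=[C:9]=[CH2:2]`. As drawn, from left to right, this step is a [2+2] cycloreversion of a beta-lactone to a ketene and a carbonyl compound.

So what do you have on the left? One molecule, a beta-lactone with a four-membered ring. Go round that ring and you meet C1, C2, C9 and O3, and O3 is joined back to C1. What sits on C1? A phenyl group and a cyanomethyl group, and with C2 and O3 that makes four different partners, so C1 is a stereocentre and carries no hydrogen. The cyano group stands outside the ring, joined to C1 through a methylene. What about C2? It is a ring methylene with two hydrogens. And C9? It is the carbonyl carbon of the lactone: it holds an oxygen outside the ring by a double bond and is joined to O3 by a single bond. O3 is therefore the ring oxygen of the ester, lying between C9 and the substituted carbon C1.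

Which bonds change? Four, all of them in the ring. C2-C1 breaks and O3-C9 breaks, and these two cuts divide the ring into two fragments. C2-C9 rises to a double bond, and C1-O3 rises to a double bond.

What do you have on the right? Two molecules. In ketene, C2 bears its two hydrogens and a double bond to C9, and C9 bears its oxygen as well. The other molecule is a ketone with no stereocentre: C1 bears the phenyl group, the cyanomethyl group and a double bond to O3.

In this class one molecule passes through the saddle point; level, geometries and harmonic frequencies: B3LYP-D3(BJ)/def2-SVP, gas phase; both barriers count from the reactant at its lowest located minimum. The energy that vibrations keep at absolute zero, the zero-point energy, differs between starting point and saddle point: that difference is added. This reaction's barrier: 50.2 kcal/mol in electronic energy, 47.4 kcal/mol with zero-point energy; the correction is -2.8 kcal/mol. 166 reactions of the class are counted: their median correction is -3.0 kcal/mol, and four of five run from -3.5 kcal/mol to -2.6 kcal/mol. A margin of 0.5 kcal/mol around the electronic barrier less 3.0 kcal/mol took in at least four in five of these reactions: keep it for a further reaction. What the median correction gives here, 47.2 kcal/mol, misses the computed 47.4 kcal/mol by 0.2 kcal/mol: inside the margin.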